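The 3-furyl member is drawn as `c1cc([C@@H:2]2[CH:6]=[CH:4][CH2:5][N:7]=[N:8]2)co1>>c1cc(/[CH:2]=[CH:6]\[CH:4]=[CH2:5])co1.[N:8]#[N:7]`, and the cyclopropyl member as `C1CC1[C@H:2]1[CH:6]=[CH:4][CH2:5][N:7]=[N:8]1>>C1CC1/[CH:2]=[CH:6]\[CH:4]=[CH2:5].[N:8]#[N:7]`. The pair shown is made of two reactions of a single class: from left to right as drawn, a retro-Diels-Alder loss of dinitrogen from a 3,6-dihydropyridazine to a diene each time.

On the left-hand side of both members stands the same kind of six-membered ring, made of C2, C6, C4, C5, N7 and N8 and drawn with double bonds at C6-C4 and N7-N8. On the right-hand side of both stand two separate molecules: an open-chain diene running C2, C6, C4, C5, and dinitrogen. C2-N8 and C5-N7 break, so the ring is open and N7 and N8 are bonded to each other alone. C2-C6 rises to a double bond, C4-C5 rises to a double bond, N7-N8 rises to a triple bond and C6-C4 drops to a single bond. The one group that is changed sits on C2: a five-membered ring with one oxygen atom in the 3-furyl member, a three-membered ring of carbon atoms in the cyclopropyl member. On the left-hand side the group therefore stands directly on a ring atom whose bond to N8 breaks. On the right-hand side it stands on the same atom, at one end of the diene, on the double bond C2-C6. From C5, at the opposite end, the group is three bonds away along C6 and C4.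

In the solvent model no structure is relaxed again: reactants and products stand as optimised in the gas phase; reaction energies are ranked with their signs, the more negative being the lower, and not ranked at 1.0 kcal/mol or less apart; the level B3LYP-D3(BJ)/def2-SVP and electronic energy are common to the four reaction energies; both reaction energies are defined alike: the difference between the separate, relaxed molecules of the two sides, with the left-hand side subtracted.

The reaction energies in the gas phase are -36.5 kcal/mol (the 3-furyl member) and -34.3 kcal/mol (the cyclopropyl member); the 3-furyl member's reaction energy is the lower of the two, by 2.2 kcal/mol.

For the reaction energy in a conductor-like polarizable continuum model of toluene the calculation returns -35.1 kcal/mol for the 3-furyl member and -32.9 kcal/mol for the cyclopropyl member, so that the 3-furyl member lies 2.2 kcal/mol lower.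

Subtracting the 3-furyl member's reaction energy from the cyclopropyl member's gives the energy of a formal exchange: the cyclopropyl member's reaction forwards, the 3-furyl member's backwards.

The shifts from the gas phase to the conductor-like model of toluene are +1.4 kcal/mol (the 3-furyl member) and +1.4 kcal/mol (the cyclopropyl member): the difference stays at +2.2 kcal/mol, the same to the tenth.

The count for this class covers 315 pairs built from 253 reactions: one reaction energy shifts by 1.7 kcal/mol and a pair's difference by 0.2 kcal/mol (median sizes); in eight pairs out of ten the difference changes by 0.4 kcal/mol at most; ranking is possible in the gas phase for 240 pairs: in the conductor-like model of toluene the ranking comes out the same in 233, opposite in none, too close to call in 7; that count includes this pair.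

In the case of one more pair from this class, take the difference as it stands in the gas phase and use that value in the conductor-like model of toluene: eight pairs out of ten stay within 0.4 kcal/mol; of the 240 ranked pairs the ranking survives in 233; single reaction energies are shifted at least twice as much, 1.7 kcal/mol against 0.2 kcal/mol in the median; the counts compare one setting with the other and give no verdict on the continuum model.

The rule holds exactly here: the difference is the same to the tenth at both settings; the 3-furyl member stays the lower member, in the gas phase and in the conductor-like model of toluene.

How often such an estimate holds was counted on some computed cases of the class; for further cases it may hold less often.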